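The ring of atoms in which the bonds change comes from the two molecules of `N#C[C:1]#[N+:2][O-:6].O=C/[CH:9]=[CH:3]/c1ccco1>>N#C[C:1]1=[N:2][O:6][C@@H:9](C=O)[C@@H:3]1c1ccco1`, and at the saddle point it has five atoms: C1, N2, O6, C9 and C3. As drawn, from left to right, this step is a 1,3-dipolar cycloaddition of a nitrile oxide to an alkene. The nitrile oxide, `N#C[C:1]#[N+:2][O-:6]`, offers a chain of three reacting atoms: C1 is joined by a triple bond to N2, and N2 by a single bond to O6. N2 carries a formal positive charge and O6 a formal negative one. Beyond this chain, C1 bears a cyano group, attached through that group's carbon. The alkene, `O=C/[CH:9]=[CH:3]/c1ccco1`, has its double bond between C9 and C3, and each of these carbons carries one hydrogen. C9 bears a formyl group. C3 bears a furan ring, joined at the ring carbon next to the furan oxygen. The formyl group and the furan ring are drawn trans across C3-C9. The labels give the pairing of the ends: C1 joins C3, the carbon with the furan ring, and O6 joins C9, the carbon with the formyl group. Two bonds form, C1-C3 and O6-C9. C3-C9 drops to a single bond, and C1-N2 is drawn as a double bond in the product. That product, `N#C[C:1]1=[N:2][O:6][C@@H:9](C=O)[C@@H:3]1c1ccco1`, has a new ring closed by the two new bonds, and N2 and O6 carry no formal charge in it. C9 and C3 are now stereocentres: C9 bears O6, the formyl group and a hydrogen, and C3 bears C1, the furan ring and a hydrogen. The cyano group, the formyl group and the furan ring are drawn intact. Both barriers count from the separated molecules, at B3LYP-D3(BJ)/def2-SVP in the gas phase, with geometries and harmonic frequencies of that level; in this class two molecules meet at the saddle point. Zero-point energy is what a molecule's vibrations keep at absolute zero; a barrier takes in its change from starting point to saddle point. 12.2 kcal/mol in electronic energy, 12.2 kcal/mol with zero-point energy: a correction of 0.0 kcal/mol. Four in five of 1,460 counted reactions of the class show a correction from +0.2 kcal/mol to +1.2 kcal/mol, median +0.8 kcal/mol. What to try on a further reaction of the class: add 0.8 kcal/mol, allow a margin of 0.6 kcal/mol; at least four cases in five stayed inside that. For this reaction the sum is 13.0 kcal/mol, the computed barrier 12.2 kcal/mol: a gap of 0.8 kcal/mol, outside the margin.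

How often such an estimate holds was counted on some computed cases of the class; for further cases it may hold less often.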